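`Cl[C:9]([CH:4]=[CH2:8])=[CH2:6].CC/[CH:5]=[N:1]/C`

A chlorine atom sits on C9 of the diene `[CH2:8]=[CH:4][C:9](=[CH2:6])Cl`, an inner carbon with the methylene end C6 on one side and the vinyl carbon C4 on the other, while the partner `CC/[CH:5]=[N:1]/C` carries an ethyl group on C5 and a methyl group on N1. The whole change, drawn with its labels, is `Cl[C:9]([CH:4]=[CH2:8])=[CH2:6].CC/[CH:5]=[N:1]/C>>CC[C@@H:5]1[CH2:8][CH:4]=[C:9](Cl)[CH2:6][N:1]1C`. Two bonds form, C8-C5 and C6-N1, and a six-membered ring closes in the product `CC[C@@H:5]1[CH2:8][CH:4]=[C:9](Cl)[CH2:6][N:1]1C`. In that drawn product C4-C9 rises to a double bond, while C8-C4 drops to a single bond, C9-C6 drops to a single bond and C5-N1 drops to a single bond.

The five members differ only in the group on C9. That group stands one bond from C6, the carbon that takes up the nitrogen, and two bonds from C8, the carbon that takes up C5. The formyl member `[CH2:8]=[CH:4][C:9](=[CH2:6])C=O` places on C9 a carbon that bears a double bond to oxygen. The fluoro member `[CH2:8]=[CH:4][C:9](=[CH2:6])F` and the bromo member `[CH2:8]=[CH:4][C:9](=[CH2:6])Br` share with the chloro member a halogen on that position, and the methoxy member `[CH2:8]=[CH:4][C:9](=[CH2:6])OC` binds C9 through oxygen. The imine partner is the same throughout.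

From these structures alone, a forecaster could reason as follows. The forecaster reasoned that a neutral imine with an alkyl group on nitrogen would be no electron-poor dienophile. It thought that the nitrogen would act as a nucleophile and that the imine carbon would be only mildly electrophilic. The forecaster argued that attack of nitrogen at C6 would suit a diene with its lowest empty orbital lowered by an acceptor at C9. It concluded that the electronic demand would be effectively inverted. A conjugating acceptor on C9 should then help most. The forecaster expected that the formyl group would pull electron density from C6 and C8 and would give the lowest barrier by a clear margin. The methoxy group was expected to be the opposite case. As a strong pi donor it should raise the occupied orbitals of the diene and should polarise the diene the wrong way. The forecaster thought that all three halogens would withdraw inductively and would lower the empty orbital somewhat. Fluorine should lose part of that help through its strong pi donation. The forecaster judged that bromine and chlorine would donate weakly and would stabilise the developing charge separation better. Bromine should edge out chlorine as the softest and least donating of the three. The forecaster expected that the barriers would rise from formyl through bromo, chloro and fluoro to methoxy.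

Energies now enter: energies are given in electronic energy at ωB97M-V/def2-TZVP//B3LYP-D3(BJ)/def2-SVP in the gas phase and a barrier is counted from the separated molecules, unless something else is named. The blind forecast that the barriers would rise in the order the formyl member, the bromo member, the chloro member, the fluoro member and the methoxy member holds as far as the calculation tells them apart: in rising order of the barrier in electronic energy above the separated molecules at ωB97M-V/def2-TZVP//B3LYP-D3(BJ)/def2-SVP in the gas phase: the formyl member, 14.4 kcal/mol; the bromo member, 23.5 kcal/mol, and the chloro member, 24.1 kcal/mol, about the same; the fluoro member, 26.9 kcal/mol; the methoxy member, 29.7 kcal/mol. The five barriers cover a range of 15.3 kcal/mol between the lowest and the highest value of the barrier in electronic energy above the separated molecules at ωB97M-V/def2-TZVP//B3LYP-D3(BJ)/def2-SVP in the gas phase in the series. Alongside it stands a range of 14.5 kcal/mol between the lowest and the highest value of the barrier in electronic energy above the separated molecules at B3LYP-D3(BJ)/def2-SVP in the gas phase in the series.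

Now the reaction energies. In rising order of the reaction energy in electronic energy between the separate, relaxed molecules of the two sides at ωB97M-V/def2-TZVP//B3LYP-D3(BJ)/def2-SVP in the gas phase: the formyl member, -36.6 kcal/mol; the bromo member, -34.1 kcal/mol, and the chloro member, -33.7 kcal/mol, about the same; the methoxy member, -32.0 kcal/mol, and the fluoro member, -31.7 kcal/mol, about the same. Does the reaction energy go along with the barrier here? Among the five members, in every pair that differs in both, the lower barrier in electronic energy above the separated molecules at ωB97M-V/def2-TZVP//B3LYP-D3(BJ)/def2-SVP in the gas phase goes with the lower reaction energy between the separate, relaxed molecules of the two sides; in one further pair the barrier differs though the reaction energy does not.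

The geometry of the saddle point comes next, with the distance across the forming carbon-carbon bond. In rising order of the length of C8-C5 at the transition state: the methoxy member, 2.22 Å; the fluoro member, 2.34 Å; the chloro member, 2.54 Å, and the bromo member, 2.56 Å, about the same; the formyl member, 2.97 Å. Does the length of C8-C5 at the transition state go with the barrier? Among the five members, in every pair that differs in both, the lower barrier in electronic energy above the separated molecules at ωB97M-V/def2-TZVP//B3LYP-D3(BJ)/def2-SVP in the gas phase goes with the longer C8-C5 distance at the transition state.

The other forming bond is C6-N1. In rising order of the length of C6-N1 at the transition state: the formyl member, 1.85 Å; the bromo member, 1.89 Å, and the chloro member, 1.89 Å, about the same; the fluoro member, 1.97 Å; the methoxy member, 2.03 Å. Does the length of C6-N1 at the transition state go with the barrier? Among the five members, in every pair that differs in both, the lower barrier in electronic energy above the separated molecules at ωB97M-V/def2-TZVP//B3LYP-D3(BJ)/def2-SVP in the gas phase goes with the shorter C6-N1 distance at the transition state.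

Bond orders come next. The bond orders are of Wiberg's kind, in the IAO basis, at B3LYP-D3(BJ)/def2-SVP. The first question they answer is how evenly the two forming bonds change. In rising order of the synchronicity at the transition state: the formyl member, 0.30; the bromo member, 0.63, and the chloro member, 0.65, about the same; the fluoro member, 0.82; the methoxy member, 0.93. For three members the calculation separates the two forming bonds. C6-N1 is further along than C8-C5 at the transition state of the formyl member. At the transition state of the bromo member, C6-N1 is further along than C8-C5, and at the transition state of the chloro member, C8-C5 is less advanced than C6-N1.

A last question concerns the place of each saddle point along the path. On average the two forming bonds stand at 30% of their change in bond order at the transition state of the formyl member, and the transition state of the formyl member is early. For the two heavier halogens, on average the two forming bonds stand at 36% of their change in bond order at the transition state of the bromo member, and on average the two forming bonds stand at 37% of their change in bond order at the transition state of the chloro member. Here the transition state of the bromo member is early, and the transition state of the chloro member is early. On average the two forming bonds stand at 39% of their change in bond order at the transition state of the fluoro member, and the transition state of the fluoro member is early. On average the two forming bonds stand at 41% of their change in bond order at the transition state of the methoxy member, and the transition state of the methoxy member is central.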